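`[H]/N=[C:2](\C(C)=O)[NH:5][C-:1]=[NH2+]`

Two changes define this step: C2-C1 forms and C2-N5 breaks. In the reactant `[H]/N=[C:2](\C(C)=O)[NH:5][C-:1]=[NH2+]`, N5 links the imine carbon C2 to the carbon C1, which is drawn with a negative formal charge next to a positively charged nitrogen. In the product `[H]/N=[C:2](C(C)=O)/[C:1](N)=[N:5]/[H]`, C2 is bonded to C1 directly.

What sits on the migrating centre? C2 carries an imine nitrogen and an acetyl group, and it keeps both throughout. C1 and N5 stay bonded to each other, so C2 passes from one end of that bond to the other. The reacting atoms C1, C2 and N5 form a ring of three atoms at the transition state.

How long are the two bonds to C2 in that ring? The optimised saddle point shows C2-C1 at 1.66 Å and C2-N5 at 1.63 Å at the transition state. For reference, the starting structure has C2-N5 measuring 1.39 Å at the reactant end of the path, and the path ends with C2-C1 measuring 1.51 Å at the product end of the path.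

How far has each bond come? A word on definitions is needed here: bond orders are Wiberg bond orders in the IAO basis and charges are IAO charges, at B3LYP-D3(BJ)/def2-SVP. In those terms C2-C1 has made 66% of its change in bond order at the transition state, while C2-N5 has made 44% of its change in bond order. Set side by side, at the transition state, C2-N5 is less advanced than C2-C1.

What happens to the bond that remains in place? The saddle point has a bond order of 1.45 for C1-N5 at the transition state.

Does the formal negative charge on C1 appear in the computed charges? The calculation finds C1 with a charge of -0.08 e at the reactant end of the path, then C1 with a charge of 0.14 e at the transition state.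

Where between reactant and product does the saddle point lie? By the bond orders, the transition state is central, and the path has a single stage.

How high is the climb? The convention for energies: barriers are counted from the minimum at the reactant end of the path; unless something else is named they are given in electronic energy, in the gas phase, at ωB97M-V/def2-TZVP//B3LYP-D3(BJ)/def2-SVP. The migration of C2 has a barrier in electronic energy above the minimum at the reactant end of the path at ωB97M-V/def2-TZVP//B3LYP-D3(BJ)/def2-SVP in the gas phase that comes to 48.2 kcal/mol.

Where does the step end? The rearrangement closes with a reaction energy of -26.5 kcal/mol in electronic energy between the minima at the two ends of the path at ωB97M-V/def2-TZVP//B3LYP-D3(BJ)/def2-SVP in the gas phase.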